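In which ring of atoms do the bonds change in `C/[N:7]=[CH:9]\O.C=[CH:1][N:5](C)C>>C=[CH:1][N:7](C)[CH:9](O)[N:5](C)C`?

The class of this step gathers steps that start from two molecules, drawn from a public data set and recomputed at one level, in each of which, as here, two carbon-nitrogen bonds form, a carbon-nitrogen bond breaks and a carbon-nitrogen double bond becomes a single bond. In the steps of one class the same bonds change and the same ones share an atom; the members have at most 10 non-hydrogen atoms.

The reacting atoms are C1, N5, C9 and N7, and at the saddle point they form a ring of four atoms.

What are the two molecules? One is `C/[N:7]=[CH:9]\O`: N7 carries a methyl group and a double bond to C9, and C9 carries one hydrogen and a hydroxyl group. The other is `C=[CH:1][N:5](C)C`: N5 carries two methyl groups and a single bond to C1, and C1, the inner carbon of a vinyl group, carries one hydrogen and a double bond to a methylene end.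

Which bonds change between these atoms? N5-C9 forms, joining the dimethylamino nitrogen to the carbon with the hydroxyl group. C1-N7 forms, joining the vinyl carbon to the nitrogen with the methyl group. N5-C1 breaks, the bond between the dimethylamino nitrogen and the vinyl carbon. C9-N7 drops to a single bond.

What is new in the product? The two molecules have become the single molecule `C=[CH:1][N:7](C)[CH:9](O)[N:5](C)C`. C9 now bears two nitrogens, N5 and N7, along with its hydrogen and its hydroxyl group. N7 now bears the vinyl group, through C1, along with its methyl group.

In this class two molecules meet at the saddle point; level, geometries and harmonic frequencies: B3LYP-D3(BJ)/def2-SVP; ideal gases, 298.15 K, 1 atm each; barriers count from the separated molecules. To reach a free energy of activation the electronic barrier is corrected for zero-point energy, for thermal enthalpy and, through minus the temperature times its change, for entropy. +15.6 kcal/mol: that is the correction of this step, whose barrier is 51.5 kcal/mol in electronic energy and 67.1 kcal/mol in free energy. Two molecules become one unit at the saddle point, so free motion turns into vibration: the entropy term alone comes to +15.5 kcal/mol. +13.9 kcal/mol is the median correction over 102 of the class's steps, and +12.0 kcal/mol to +15.1 kcal/mol holds four in five of them; the step told here lies over that range. A margin of 1.9 kcal/mol around the electronic barrier plus 13.9 kcal/mol took in at least four in five of these steps: keep it for a further step. 51.5 kcal/mol plus 13.9 kcal/mol makes 65.4 kcal/mol; computed: 67.1 kcal/mol; the gap, 1.7 kcal/mol, lies inside the margin; the margin is the longer of that range's two sides from the median, so a step beyond the end nearer the median can still lie inside it.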